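`Cc1nnn(Cc2cc(Cl)ccc2/C=[CH:7]/[C:3](=O)[N:5]2[C@H:8]([CH3:6])[CH2:10][NH:1][CH2:2][CH2:9]2)n1`

The ring C9-C2-N1-C10-C8-N5 is the part that moves, and here it is in the whole molecule: `Cc1nnn(Cc2cc(Cl)ccc2/C=[CH:7]/[C:3](=O)[N:5]2[C@H:8]([CH3:6])[CH2:10][NH:1][CH2:2][CH2:9]2)n1`
The step is a piperazine ring leaving its chair.
Let me walk round it. N1 is a secondary amine and carries H1. C8 is the stereocentre, bonded to N5 and C10, and it holds the methyl group C6. C2, C9 and C10 are plain methylene carbons. N5 is the amide nitrogen, acylated by C3, which bears the carbonyl oxygen and links through the alkene carbon C7 to a chlorinated benzene ring. That ring also carries a methylene bridge to a methyl tetrazole, and all of this hangs outside the moving ring.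
A neural network potential named OrbMol v2 provided both energies and geometries.
The drawing leaves plenty open. Which chair is the start: are H1 and C6 axial or equatorial there? What shape lies at the far end of the path? Does N1 stay pyramidal along the way? Does the amide stay flat about C3-N5 at the top? How large is the barrier, and does the step end above its start?
Take the shapes in turn. The chair is the one in which H1 on N1 is axial and C6 on C8 is axial. The path starts from this chair, which need not be the lower one. The two minima are a chair and a twist-boat. The angle sum at N1 goes from about 330° in the chair to 332° at the transition state and to about 335° in the twist-boat. The tilt about C3-N5, counted from flat, measures about 5° at the transition state.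
The potential was fitted to ωB97M-V with def2-TZVPD.
Now for the energies.
The zero is the first minimum, with gas-phase electronic energy.
Between the minima, the ring crosses a 7.3 kcal/mol barrier.
The path began from a single initial conformer.
The step ends 3.0 kcal/mol above its start. The twist-boat faces a barrier of 4.3 kcal/mol for the way back.
Other ways out of this chair, and the other chair, were not computed.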